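`CC(=O)OC[C:3]1=[CH:2][C@H:7](C)[S:9](=O)(=O)[CH2:4]1`

How does the barrier for losing sulfur dioxide from this ring change when the group on C3 goes from acetoxymethyl to 2-fluorophenyl?

Let us begin with the drawings, `CC(=O)OC[C:3]1=[CH:2][C@H:7](C)[S:9](=O)(=O)[CH2:4]1` and `C[C@H:7]1[CH:2]=[C:3](c2ccccc2F)[CH2:4][S:9]1(=O)=O`. Each has a five-membered ring of C3, C2, C7, S9 and C4, with a double bond between C2 and C3 and two oxygens on S9. C7 carries a methyl group in both members, and C4 is a plain methylene beside sulfur. The two members differ only on C3, which holds acetoxymethyl in one and 2-fluorophenyl in the other. In the step, C7-S9 breaks and C4-S9 breaks. C7-C2 rises to a double bond, C3-C4 rises to a double bond, and C2-C3 drops to a single bond. C3 keeps all its neighbours, and it stands directly beside C4, which loses sulfur.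

What would one expect from that? The forecaster reasoned that the 2-fluorophenyl ring should conjugate with the pi system at C3. It thought that the ring would stabilize the spreading pi system of the transition state a little better than the starting alkene. It judged that the ortho fluorine would blunt this effect. The acetoxymethyl group was thought to be unable to conjugate with C3. The forecaster expected the 2-fluorophenyl member to have the lower barrier. It reasoned that the gap should be small because C3 was not one of the bond-breaking atoms.

What follows is electronic energy at ωB97M-V/def2-TZVP on geometries from B3LYP-D3(BJ)/def2-SVP in the gas phase wherever nothing else is named, with each barrier counted from the reactant at its lowest located minimum. On the direction of the effect: the blind forecast that the 2-fluorophenyl member would have the lower barrier does not hold: the barrier in electronic energy above the reactant at its lowest located minimum at ωB97M-V/def2-TZVP//B3LYP-D3(BJ)/def2-SVP in the gas phase for the 2-fluorophenyl member, 32.6 kcal/mol, is higher than that for the acetoxymethyl member, 30.7 kcal/mol. The blind forecast of 1.5 kcal/mol for the gap by which the 2-fluorophenyl member would lie below the other, both barriers taken in electronic energy above the reactant at its lowest located minimum at ωB97M-V/def2-TZVP//B3LYP-D3(BJ)/def2-SVP in the gas phase, came out 3.4 kcal/mol too large. In the calculation, the barrier in electronic energy above the reactant at its lowest located minimum at ωB97M-V/def2-TZVP//B3LYP-D3(BJ)/def2-SVP in the gas phase of the 2-fluorophenyl member lies 1.9 kcal/mol above that of the acetoxymethyl member.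

Now look at each transition state. The charges are IAO charges and the bond orders are of Wiberg's kind, in the IAO basis, at B3LYP-D3(BJ)/def2-SVP. The group stands on C3, beside C4. The next bond to ask about is C4-S9, and then C7-S9. At the transition state of the 2-fluorophenyl member, C7-S9 is further along than C4-S9. Now the members side by side: the two members are about the same in the mean share of their change in bond order that the two breaking bonds have made, the charge on C7, the charge on C4 and the charge on S9, all at the transition state.

How evenly do the two carbon-sulfur bonds change? The synchronicity at the transition state of the acetoxymethyl member, 0.87, is larger than that at the transition state of the 2-fluorophenyl member, 0.81. And where does each transition state lie on the path? The transition state is central in both members.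

The step ends in a diene, `C=C(/C=C/C)COC(C)=O` or `C=C(/C=C/C)c1ccccc1F`, and `O=S=O`. For these two ends, the reaction energy in electronic energy between the separate, relaxed molecules of the two sides at ωB97M-V/def2-TZVP//B3LYP-D3(BJ)/def2-SVP in the gas phase for the acetoxymethyl member, 17.7 kcal/mol, and that for the 2-fluorophenyl member, 18.3 kcal/mol, are about the same.

A second pair of barriers closes the comparison: the barrier in electronic energy above the reactant at its lowest located minimum at B3LYP-D3(BJ)/def2-SVP in the gas phase for the acetoxymethyl member, 16.2 kcal/mol, is lower than that for the 2-fluorophenyl member, 19.8 kcal/mol.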